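The forecaster thought first of a plain one-two shift. The starting material is `C[C:8](C)([N:6]=[O:5])[C:9](=O)O`, a quaternary carbon C8 that carries two methyl groups, a nitroso group through N6 and a carboxyl group through C9. The product is `C[C:8](C)=[N+:6]([O-:5])[C:9](=O)O`, in which the carboxyl carbon C9 sits on N6. As drawn, C9-N6 forms and C8-C9 breaks, C8-N6 rises to a double bond, and N6-O5 drops to a single bond with a formal negative charge on O5 and a formal positive charge on N6. Nothing is added and nothing leaves. The three reacting atoms C8, N6 and C9 make up a three-membered ring at the transition state.

The forecaster pictured the carboxyl group moving with its bonding pair toward the nitroso nitrogen. It reasoned that the nitrogen lone pair would fold in toward the carbon being left and so relieve it. The forecaster argued that the two methyl groups should steady any positive character that develops on that carbon. The forecaster judged the carboxyl group a poor migrating group, since its carbonyl was thought to pull density away from the migrating carbon and weaken the bridge. From this the forecaster expected a barrier that is costly to climb yet still passable, given the push of the lone pair and the pull of the nitroso group.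

On geometry the forecaster reasoned that both partial bonds of the bridge should be stretched and roughly equal. It expected the breaking bond to be the slightly longer of the two. The forecaster assumed that bond making and bond breaking would be balanced and that the product would not be a low-lying sink. It concluded that the transition state should be central.

Now to the optimised structures, beginning with the bond that has to be made. In the product the new link to nitrogen appears as C9-N6 at 1.47 Å at the product end of the path. On the way there, the bridged geometry has C9-N6 at 1.75 Å at the transition state. For this distance, the forecast of 1.92 Å for C9-N6 was 0.17 Å too long.

The bond that has to go starts as C8-C9 at 1.53 Å at the reactant end of the path. The saddle point shows C8-C9 at 1.94 Å at the transition state. The forecast of 1.97 Å for C8-C9 was 0.03 Å too long, which counts as a hit.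

Lengths alone do not tell how much bonding is left in the bridge. A word on terms: by bond order is meant the Wiberg bond order in the IAO basis, by charge the IAO charge, at B3LYP-D3(BJ)/def2-SVP. The migrating carbon is tied to nitrogen with a bond order of 0.50 for C9-N6 at the transition state and to its old partner with a bond order of 0.39 for C8-C9. The two bonds that only change their order come in with a bond order of 1.18 for C8-N6 and a bond order of 1.51 for N6-O5. Counted as progress, C9-N6 stands at 57% of its change in bond order, and C8-C9 stands at 58% of its change in bond order. Regarding the place of the saddle point along the path, the blind forecast that the transition state would be central holds: the transition state is central.

What remains is the cost of the shift. For everything that comes next, energies are given in electronic energy at ωB97M-V/def2-TZVP//B3LYP-D3(BJ)/def2-SVP in the gas phase, unless something else is named, and a barrier is counted from the minimum at the reactant end of the path. Between the two ends, the calculation finds a reaction energy in electronic energy between the minima at the two ends of the path at ωB97M-V/def2-TZVP//B3LYP-D3(BJ)/def2-SVP in the gas phase that comes to 2.7 kcal/mol. The climb to the three-membered bridge comes out as a 42.8 kcal/mol barrier in electronic energy above the minimum at the reactant end of the path at ωB97M-V/def2-TZVP//B3LYP-D3(BJ)/def2-SVP in the gas phase. On that height, the blind forecast of 36.0 kcal/mol for the barrier in electronic energy above the minimum at the reactant end of the path at ωB97M-V/def2-TZVP//B3LYP-D3(BJ)/def2-SVP in the gas phase was 6.8 kcal/mol too low.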